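How far along its path does the saddle point of this step lie, and does this step go with its class?

Let us start with the structures as drawn and with what sits on the reacting atoms: `COC(=O)[C:8]1=[CH:7][C@H:5]2[C@H](C)[C@@H](CO)[C@@H:4]1[O:9][C:6]2=O>>COC(=O)[C:8]1=[CH:4][C@H](CO)[C@@H](C)[CH:5]=[CH:7]1.O=[C:6]=[O:9]`. Take the reactant, `COC(=O)[C:8]1=[CH:7][C@H:5]2[C@H](C)[C@@H](CO)[C@@H:4]1[O:9][C:6]2=O`, atom by atom. C5 carries one hydrogen and has three carbon neighbours: C7, the carbonyl carbon C6, and a ring carbon bearing a methyl group. C4 also carries one hydrogen; its neighbours are the oxygen O9, the carbon C8, and a ring carbon bearing a hydroxymethyl group. C8 carries the methyl ester group and is joined by a double bond to C7, which bears one hydrogen. C6 is the lactone carbonyl carbon, with its carbonyl oxygen on one side and a single bond to O9 on the other. O9 and C6 therefore form a bridge of two atoms from C4 to C5. The two carbons with the methyl and hydroxymethyl groups form a second bridge between the same atoms, and C8 with C7 a third.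

As drawn, from left to right, this step is a retro-Diels-Alder loss of carbon dioxide from the bicyclic adduct of a 2-pyrone and an alkene.

Now read the two sides against each other. Two bonds break, C5-C6 and C4-O9, and the drawing shows no new link between atoms that were unconnected. O9 and C6 leave as the small product, `O=[C:6]=[O:9]`, with C6 between its two oxygens, and O9-C6 rises to a double bond. What remains is `COC(=O)C1=C[C@H](CO)[C@@H](C)C=C1`, a ring of six carbons with two double bonds. The labelled form of that ring is `COC(=O)[C:8]1=[CH:4][C@H](CO)[C@@H](C)[CH:5]=[CH:7]1`. In it, C5-C7 rises to a double bond and C8-C4 rises to a double bond, while C7-C8 drops to a single bond. The four carbons C5, C7, C8 and C4 form a chain in both structures, joined in that sequence. The ester group stands on C8, an inner carbon of that chain, on both sides of the arrow. The ends of the chain, C4 and C5, are the atoms that give up the bridge of O9 and C6, and each keeps its one hydrogen. The carbon with the methyl group remains next to C5, and the carbon with the hydroxymethyl group remains next to C4.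

How far a bond has come means the share that it has made of its change in Wiberg bond order between the path's two ends; energies are electronic, at B3LYP-D3(BJ)/def2-SVP, in the gas phase, counted from the minimum at the reactant end of the path. The step has a barrier of 32.7 kcal/mol and a reaction energy of -4.6 kcal/mol. The saddle point has C5-C6 at 1.83 Å (bond order 0.55) and C4-O9 at 2.15 Å (bond order 0.28). The 246 steps of its class, computed alike, have a median of 54% for how far the two breaking bonds have come at the saddle point, and eight of ten lie between 53% and 55%; here it is 55% on the mean: this step lies at the upper edge of that span, within a point of its end. Up to a reaction energy of -9.5 kcal/mol, their median, these steps make up the more downhill half, with saddle points at a median of 54%; the other half at 54%: within a point of each other: in this class the two halves do not part; this step is of the less downhill half. Three classes, computed alike and ordered by their median reaction energies, each with that median and, behind it, the median of how far the bonds have come at its saddle points: 277 steps of the kind a 1,3-dipolar cycloaddition of a diazo compound to an alkyne: -44.4 kcal/mol, 26%; this step's own class, 246 steps: -9.5 kcal/mol, 54%; 389 steps of the kind a cheletropic loss of carbon monoxide from a cyclic ketone to a diene: +28.9 kcal/mol, 58%. In 0 of every 100 steps of this step's class the bond that stands in C5-C6's place is further along at the saddle point than the one in C4-O9's, in 100 the other way round; in 0 the two are level or no call can be made; in this step C4-O9 is the further along. Within one point of the median of this step's class: there lie eight of ten or more of its steps, and so much a next step of the class has to allow for.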